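The question is what changes in the step `CCC[C:2](=[O:6])[N-:5][N+:9]#[C:8]c1ccccc1>>CCC[c:2]1[o:6][c:8](-c2ccccc2)[n:9][n:5]1`, and what its computed barrier says for a next step of its class. The step drawn here, read from left to right, is a ring closure of an N-acyl nitrile imine to a 1,3,4-oxadiazole. One bond has to be made, C8-O6, and no bond has to be broken outright; three bonds change their order: C2-O6, N5-C2 and C8-N9. The reactant is an open chain with no ring other than its phenyl group. The propyl group is bonded to C2, the carbonyl carbon, which carries O6 by a double bond and N5 by a single bond. N5 bears the formal negative charge and has two neighbours, C2 and N9. N9 bears the formal positive charge and is joined to N5 by a single bond and to C8 by a triple bond. C8 carries the phenyl group, attached through one ring carbon. Neither C2 nor C8 bears a hydrogen. The chain O6, C2, N5, N9, C8 has O6 at one end and C8 at the other, and the new bond C8-O6 joins these two ends. Drawn with localised bonds, C2-O6 drops to a single bond and N5-C2 rises to a double bond. C8-N9, a triple bond in the reactant, becomes a double bond. The bond between the two nitrogens is a single bond on both sides. No atom enters or leaves, and the product is an isomer of the reactant. What is new in the product is a five-membered ring with O6 between C2 and C8; it bears no formal charges and carries the propyl group on C2 and the phenyl group on C8. The geometries come from B3LYP-D3(BJ)/def2-SVP; the barriers, electronic energies in the gas phase, count from the reactant at its lowest located minimum. This step's barrier is 6.8 kcal/mol at B3LYP-D3(BJ)/def2-SVP and 6.7 kcal/mol at B3LYP-D3(BJ)/def2-TZVP: it moves by -0.1 kcal/mol. Eight of ten of the 97 steps of its class computed alike show a move between -0.9 kcal/mol and -0.1 kcal/mol, with a median of -0.2 kcal/mol: this step lies at the upper edge of that span. The class's median move, -0.2 kcal/mol, is small: what counts on a next step of this class computed alike is the allowance: the barrier at B3LYP-D3(BJ)/def2-SVP with the median added came within 0.7 kcal/mol of the barrier at B3LYP-D3(BJ)/def2-TZVP in eight of ten or more of these steps. For this step too the sum came within the allowance: 6.6 kcal/mol, 0.1 kcal/mol from its barrier at B3LYP-D3(BJ)/def2-TZVP; without the median added the miss is 0.1 kcal/mol; this step is one of the 97 steps counted.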